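`Br[C:7]#[N+:1][O-:9].CC(C)(C)[C:6](c1ncco1)=[S:3]>>CC(C)(C)[C@@:6]1(c2ncco2)[O:9][N:1]=[C:7](Br)[S:3]1`

`Br[C:7]#[N+:1][O-:9].CC[C:6](C(C)(C)C)=[S:3]>>CC[C@@:6]1(C(C)(C)C)[O:9][N:1]=[C:7](Br)[S:3]1`

Taken from left to right as drawn, each of the two reactions is a 1,3-dipolar cycloaddition of a nitrile oxide to a thiocarbonyl group.

The oxazol-2-yl member and the ethyl member share one left-hand partner, a nitrile oxide in which C7 carries bromine and is triple-bonded to N1, with N1 bonded to O9; N1 bears a formal positive charge and O9 a formal negative one. The other molecule on the left-hand side of both is a thiocarbonyl compound: C6 is double-bonded to S3 and carries a tert-butyl group. The right-hand side of each reaction is a single uncharged molecule, a five-membered ring that runs C6, O9, N1, C7, S3 and back to C6. Two new bonds stand in that ring, C7-S3 and O9-C6. No connection between atoms is gone: C7-N1, a triple bond on the left, is a double bond on the right, and S3-C6 drops to a single bond. C6, with three bonded neighbours on the left, has four on the right. The one group that is changed is the other substituent on C6. The oxazol-2-yl member has an oxazol-2-yl ring there, attached through the ring carbon between its oxygen and its nitrogen; the ethyl member has an ethyl group, attached through its methylene carbon. On the left-hand side this group stands directly on C6, next to S3; on the right-hand side it stands on the same atom, a ring member between S3 and O9.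

What is compared throughout is the electronic reaction energy at B3LYP-D3(BJ)/def2-SVP; the four numbers rest on the structures optimised in the gas phase; a difference of 1.0 kcal/mol or less is too close to call; above that, the lower reaction energy is the more negative or less positive one; one definition serves both members: right-hand side less left-hand side, taken between the separate, relaxed molecules of the two sides. In the gas phase, -43.0 kcal/mol is computed as the reaction energy of the oxazol-2-yl member, -48.2 kcal/mol as that of the ethyl member; the ethyl member's reaction energy is the lower of the two, by 5.2 kcal/mol. The oxazol-2-yl member has a reaction energy of -41.7 kcal/mol in a conductor-like polarizable continuum model of toluene, the ethyl member one of -47.0 kcal/mol; the difference comes to 5.3 kcal/mol, and the lower value belongs to the ethyl member. The difference, the ethyl member's reaction energy less the oxazol-2-yl member's, is what a formal exchange would cost or give: the ethyl member's reaction forwards together with the oxazol-2-yl member's backwards. The shifts from the gas phase to the conductor-like model of toluene are +1.3 kcal/mol (the oxazol-2-yl member) and +1.2 kcal/mol (the ethyl member); that takes the difference from -5.2 kcal/mol to -5.3 kcal/mol: a change of 0.1 kcal/mol. For this class the count runs over 83 pairs, which draw on 59 reactions: a pair's difference changes by a median of 0.1 kcal/mol, against 1.0 kcal/mol for a reaction energy alone, both as sizes; in eight pairs out of ten the change is 0.5 kcal/mol or less; a lower member is named in the gas phase in 55 pairs; in the conductor-like model of toluene that member stays lower in 53, gives way in none, and the call is too close in 2; this pair is one of the pairs counted for the class. For a pair of the class that was not counted, carry the difference in the gas phase over unchanged; eight times out of ten the difference in the conductor-like model of toluene lies within 0.5 kcal/mol of that; the lower member stays the lower in 53 of 55 pairs that can be ranked; single reaction energies are shifted at least twice as much, 1.0 kcal/mol against 0.1 kcal/mol in the median; agreement between the two settings is counted; the accuracy of the continuum model is a separate matter. Carried over unchanged, this pair's difference would be off by 0.1 kcal/mol, within the 0.5 kcal/mol allowed; in the gas phase as in the conductor-like model of toluene, the lower reaction energy belongs to the ethyl member.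

How often such an estimate holds was counted on some computed cases of the class; for further cases it may hold less often.

With the geometries unchanged, a better level, ωB97M-V/def2-TZVP, gives gas-phase reaction energies of -52.1 kcal/mol for the oxazol-2-yl member and -55.2 kcal/mol for the ethyl member.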